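`C/[CH:4]=[N+:2](/C)[O-:9].FC[C:1]#[CH:3]>>C[C@@H:4]1[N:2](C)[O:9][C:1](CF)=[CH:3]1`

`C/[CH:4]=[N+:2](/C)[O-:9].COCC[C:1]#[CH:3]>>COCC[C:1]1=[CH:3][C@H:4](C)[N:2](C)[O:9]1`

The two reactions drawn here belong to one class: read from left to right, each is a 1,3-dipolar cycloaddition of a nitrone to an alkyne.

One change separates the two structures: the methylene carbon on C1 of the alkyne carries a fluorine in the fluoro member and a methoxymethyl group in the methoxymethyl member. C1 takes on a new bond, so the changed group sits on the carbon next to a reacting atom and is itself outside the reacting atoms. The rest is common to both. The nitrone is the same in each: C4 bears a methyl group and one hydrogen and is double-bonded to N2, a positively charged nitrogen with its own methyl group, and O9 is the negatively charged oxygen on N2. The alkyne is terminal: C3 bears the hydrogen, and C1 is the substituted end of the triple bond. Two bonds form, C4-C3 and O9-C1, and no bond breaks as drawn. C4-N2 drops to a single bond and C3-C1 drops to a double bond. Each product is a neutral ring of five atoms, with one nitrogen and one oxygen side by side and one carbon-carbon double bond. Going round it: O9, N2, C4, C3, C1, with the changed side chain on C1 and C4 now a stereocentre.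

Either member's barrier starts from the separated molecules; the numbers compared are barriers at B3LYP-D3(BJ)/def2-SVP in the gas phase; no structure is optimised anew for the other kind of energy: geometries and harmonic frequencies are those of B3LYP-D3(BJ)/def2-SVP; gaps of 1.0 kcal/mol or less are left uncalled; for the free energies every molecule counts as an ideal gas at 1 atm and 298.15 K; the free energy, unlike the electronic energy, counts that two separate molecules give up free motion to reach one saddle point.

In electronic energy, the fluoro member has a barrier of 5.8 kcal/mol and the methoxymethyl member one of 7.0 kcal/mol; the gap is 1.2 kcal/mol, and the lower barrier is the fluoro member's.

The barriers in free energy are 19.9 kcal/mol for the fluoro member and 22.2 kcal/mol for the methoxymethyl member; the fluoro member's is the lower by 2.3 kcal/mol.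

The barriers move by +14.1 kcal/mol for the fluoro member and by +15.2 kcal/mol for the methoxymethyl member between electronic energy and free energy; the gap between the two, counted as the methoxymethyl member's barrier less the fluoro member's, changes from +1.2 kcal/mol to +2.3 kcal/mol, by 1.1 kcal/mol.

For the 332 pairs counted in this class, which 337 reactions make up, the sizes of the moves have these medians: 13.5 kcal/mol for a barrier, 0.4 kcal/mol for a gap; for eight of ten gaps the move is 0.9 kcal/mol or less; counted over the 222 pairs whose gap is called in electronic energy: the same order in free energy in 196, the other order in none, too close to call in 26; this pair is one of those counted.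

Should a further pair of this class come up, carry the gap over from electronic energy to free energy unchanged and allow 0.9 kcal/mol, which covers eight cases of ten; a single barrier is another matter: its median move, 13.5 kcal/mol, is at least twice the gap's, 0.4 kcal/mol; these numbers leave aside how near the harmonic treatment comes to the truth.

For this pair the gap's move is 1.1 kcal/mol: beyond the 0.9 kcal/mol that covers eight cases of ten; the pair's order holds: the fluoro member has the lower barrier in electronic energy and in free energy.

How often such an estimate holds was counted on some computed cases of the class; for further cases it may hold less often.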